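A: Start with the groups around the reacting atoms in the methoxymethyl member, `COC/[C:5](=[N:1]\C)[CH:2]=[C:3](C)[CH3:8]>>COC/[C:5]([NH:1]C)=[CH:2]/[C:3](C)=[CH2:8]`. N1 carries a methyl group and a double bond to C5. C5 carries the methoxymethyl group and is joined to C2. C2 has a double bond to C3, and C3 bears two methyl groups. One of those methyl carbons is C8, and H8 is one of its hydrogens.

B: What has to change between the two sides of that drawing?

A: H8 leaves C8 and ends up on N1. H8-N1 forms and H8-C8 breaks, which makes one bond formed and one broken. The chain of atoms between them shifts its double bonds. C8-C3 rises to a double bond, C3-C2 drops to a single bond, C2-C5 rises to a double bond and C5-N1 drops to a single bond. The methyl group on N1 stays where it is.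

B: And the other members of the series?

A: They keep all of that and vary the group on C5. That atom is bonded to N1, the atom that receives H8, and to C2. The acetoxymethyl member is `C/N=C(/C=C(C)C)COC(C)=O`, the propyl member is `CCC/C(C=C(C)C)=N\C`, the isobutyl member is `C/N=C(/C=C(C)C)CC(C)C` and the cyano member is `C/N=C(\C#N)C=C(C)C`.

B: Can they be sorted as drawn?

A: Into three groups. Methoxymethyl and acetoxymethyl place an oxygen on the methylene bonded to C5, an ether oxygen in one and an ester oxygen in the other. Propyl and isobutyl are plain carbon chains, also bonded to C5 through a methylene. Propyl is unbranched, and isobutyl has its branch on the carbon next to that methylene. The cyano group is bonded to C5 through its own carbon and has no methylene.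

B: What would one expect for the barriers from the structures alone?

A: The forecaster reasoned that the lone pair on the new enamine nitrogen would enter into conjugation through C5 at the transition state and in the product. It argued that a withdrawing group on C5 should stabilise the product and the transition state with it. The forecaster expected that the cyano member would have the lowest barrier because its group would be the strongest acceptor.

B: And the two groups with oxygen?

A: The forecaster reasoned that they would withdraw only inductively through one methylene. It thought that the ester oxygen would withdraw harder than the ether oxygen, and that acetoxymethyl would therefore come before methoxymethyl.

B: That leaves the plain chains.

A: The forecaster thought that propyl and isobutyl would be weakly donating and would have higher barriers than the other three. It reasoned that branching near C5 would cost something, and that isobutyl would therefore be the highest with propyl just below it.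

B: Then let us have the energies.

A: Here the level is ωB97M-V/def2-TZVP//B3LYP-D3(BJ)/def2-SVP in the gas phase, energies are told in electronic energy and a barrier is measured from the reactant at its lowest located minimum, save where something else is named.

B: And the five barriers?

A: The blind forecast that the barriers would rise in the order the cyano member, the acetoxymethyl member, the methoxymethyl member, the propyl member and the isobutyl member does not hold: in rising order of the barrier in electronic energy above the reactant at its lowest located minimum at ωB97M-V/def2-TZVP//B3LYP-D3(BJ)/def2-SVP in the gas phase: the methoxymethyl member, 27.1 kcal/mol, and the isobutyl member, 27.4 kcal/mol, and the propyl member, 27.5 kcal/mol, about the same; the acetoxymethyl member, 28.6 kcal/mol, and the cyano member, 29.4 kcal/mol, about the same.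

B: How wide is the whole spread?

A: The five members span a range of 2.3 kcal/mol between the lowest and the highest value of the barrier in electronic energy above the reactant at its lowest located minimum at ωB97M-V/def2-TZVP//B3LYP-D3(BJ)/def2-SVP in the gas phase in the series. A second count of the barriers yields a range of 2.3 kcal/mol between the lowest and the highest value of the barrier in electronic energy above the reactant at its lowest located minimum at B3LYP-D3(BJ)/def2-SVP in the gas phase in the series.

B: Does the reaction energy go along with the barrier here? Take the groups one at a time.

A: Begin with the ether oxygen, where the calculation has a reaction energy for the methoxymethyl member of 0.5 kcal/mol in electronic energy between the reactant and the product, each at its lowest located minimum at ωB97M-V/def2-TZVP//B3LYP-D3(BJ)/def2-SVP in the gas phase. The ester oxygen on the same methylene comes with a reaction energy for the acetoxymethyl member of 2.2 kcal/mol in electronic energy between the reactant and the product, each at its lowest located minimum at ωB97M-V/def2-TZVP//B3LYP-D3(BJ)/def2-SVP in the gas phase.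

B: And the plain chains?

A: The unbranched chain brings a reaction energy for the propyl member of 3.0 kcal/mol in electronic energy between the reactant and the product, each at its lowest located minimum at ωB97M-V/def2-TZVP//B3LYP-D3(BJ)/def2-SVP in the gas phase. Its branched partner brings a reaction energy for the isobutyl member of 1.4 kcal/mol in electronic energy between the reactant and the product, each at its lowest located minimum at ωB97M-V/def2-TZVP//B3LYP-D3(BJ)/def2-SVP in the gas phase.

B: The group with no methylene?

A: There the computed value is a reaction energy for the cyano member of 2.8 kcal/mol in electronic energy between the reactant and the product, each at its lowest located minimum at ωB97M-V/def2-TZVP//B3LYP-D3(BJ)/def2-SVP in the gas phase.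

B: Now the saddle point. How far has each of the two bonds to H8 come there?

A: By bond order is meant the Wiberg bond order in the IAO basis, at B3LYP-D3(BJ)/def2-SVP. H8-N1 has made 49% of its change in bond order at the transition state of the methoxymethyl member, and H8-C8 has made 52% of its change in bond order. At the transition state of the methoxymethyl member, H8-C8 and H8-N1 are about equally far along.

B: Try the cyano group, bonded straight to C5.

A: H8-N1 has made 50% of its change in bond order at the transition state of the cyano member, and H8-C8 has made 53% of its change in bond order. At the transition state of the cyano member, H8-C8 and H8-N1 are about equally far along.

B: And the remaining three, bond pair by bond pair?

A: On average the two forming and breaking bonds stand at 51% of their change in bond order at the transition state of the acetoxymethyl member. On average the two forming and breaking bonds stand at 52% of their change in bond order at the transition state of the propyl member. On average the two forming and breaking bonds stand at 51% of their change in bond order at the transition state of the isobutyl member.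

B: How evenly do the two bonds change in each member?

A: The calculation assigns a synchronicity of 0.97 at the transition state of the methoxymethyl member and a synchronicity of 0.97 at the transition state of the acetoxymethyl member. The other three come with a synchronicity of 0.97 at the transition state of the propyl member, a synchronicity of 0.97 at the transition state of the isobutyl member and a synchronicity of 0.97 at the transition state of the cyano member.

B: Where does that place the saddle point along the path?

A: The transition state is central in all five members.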